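Before we touch a number, look at what the forecaster had in front of it: the structures, the bonds that change, the level and the medium. What it lacked was any number of the calculation. You start from the same place. Here is the step: `c1cc(-c2ccoc2)[c:6]([N:2]=[N+:9]=[N-:7])[n:4]c1>>c1cc(-c2ccoc2)[c:6]2[n:2][n:9][n:7][n:4]2c1`. As drawn, from left to right, this step is an azide-tetrazole ring closure.

Read the drawing with me. What is attached to what? On the left, C6 sits in a six-membered ring and carries the azide chain: N2, then N9, then N7 at its end. N4 is the ring nitrogen bonded to C6. A furan ring hangs on the other carbon next to C6. On the right, N7 is bonded to N4, so a five-membered ring closes, made of C6, N2, N9, N7 and N4. That new ring is fused to the six-membered ring, and N4 is then shared by both. One new bond forms, N4-N7.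

What would you reason from that? The forecaster pictured N7 swinging onto N4 while the azide reorganizes into the ring. It reasoned that the chain must bend considerably to bring N7 close to N4. It expected that bending to cost energy before much bonding is recovered. The forecaster argued too that the lone pair on N4 must be reasonably available. It thought the furan ring should mildly raise the nucleophilicity of N4. It expected no hindrance from that group, because the group should sit on the far side of C6 from N4. The forecaster reasoned that the azide gives up its own stabilization in the closure, and it judged that the product should lie not hugely below the azide. The forecaster guessed a value for the barrier from these demands. It concluded that the transition state should be central. It expected N4-N7 to stand there clearly beyond its final ring value.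

Now open the calculation. Energies are given in electronic energy at ωB97M-V/def2-TZVP//B3LYP-D3(BJ)/def2-SVP in the gas phase, unless something else is named, and a barrier is counted from the reactant at its lowest located minimum. How high is the climb? The calculation gives an 18.6 kcal/mol barrier in electronic energy above the reactant at its lowest located minimum at ωB97M-V/def2-TZVP//B3LYP-D3(BJ)/def2-SVP in the gas phase. The blind forecast of 22.0 kcal/mol for the barrier in electronic energy above the reactant at its lowest located minimum at ωB97M-V/def2-TZVP//B3LYP-D3(BJ)/def2-SVP in the gas phase was 3.4 kcal/mol too high. For the whole step there is a reaction energy in electronic energy between the separate, relaxed molecules of the two sides at ωB97M-V/def2-TZVP//B3LYP-D3(BJ)/def2-SVP in the gas phase that comes to -7.7 kcal/mol.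

Is this one saddle point on one path? The optimised structure has a single imaginary frequency of 260i cm-1, and the path has a single stage.

How far apart are N4 and N7 along the way? The computed structures have an N4-N7 distance of 1.35 Å at the product end of the path and an N4-N7 distance of 2.03 Å at the transition state. The forecast of 1.85 Å for N4-N7 was 0.18 Å too short.

Now look at the atoms and the bonds. By bond order is meant the Wiberg bond order in the IAO basis, by charge the IAO charge, at B3LYP-D3(BJ)/def2-SVP. For the charges, you set a charge of -0.31 e on N4 at the reactant end of the path beside a charge of -0.19 e on N4 at the transition state. The other end of the new bond has a charge of -0.13 e on N7 at the reactant end of the path and a charge of -0.07 e on N7 at the transition state. And the bonds? The computed structure carries N4-N7 with a bond order of 0.40, C6-N2 with a bond order of 1.15 and N9-N7 with a bond order of 2.12. N4-N7 stands at 33% of its change in bond order. The blind forecast that the transition state would be central does not hold: the transition state is early.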